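`FC(F)[C:3]#[N+:6][S-:7].CCN(C)[C:1]#[N:4]`

Which bonds have to be made and broken between C3, N4, S7 and C1? Read them off the reaction as drawn: `FC(F)[C:3]#[N+:6][S-:7].CCN(C)[C:1]#[N:4]>>CCN(C)[c:1]1[s:7][n:6][c:3](C(F)F)[n:4]1`.

The step drawn here, read from left to right, is a 1,3-dipolar cycloaddition of a nitrile sulfide to a nitrile.

What do you have on the left? One molecule is the nitrile sulfide: C3 is triply bonded to N6, N6 bears a positive formal charge, and S7, bound to N6, bears a negative one. A difluoromethyl group sits on C3. The other molecule is a nitrile, with C1 triply bonded to N4. What sits on C1? A nitrogen that carries one methyl and one ethyl group.

On the right you have one neutral molecule, a thiadiazole with a five-membered ring. Walk round that ring and you meet S7, N6, C3, N4 and C1. Which bonds are new? C3-N4 forms, joining the carbon of the nitrile sulfide to the nitrogen of the nitrile. S7-C1 forms too, joining the sulfur to the nitrile carbon. And which are gone? No atom parts from its partner. What is gone is the triple bond of each molecule, and the two atoms of each triple bond are neighbours in the ring. S7 had one neighbour on the left and has two on the right, N6 and C1.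

Both levels are run on one set of geometries, from B3LYP-D3(BJ)/def2-SVP; the comparison is of electronic energies in the gas phase; by reaction energy is meant the difference between the separate, relaxed molecules of the two sides. For this step the calculation gives a reaction energy of -69.2 kcal/mol at M06-2X/def2-TZVP and of -74.5 kcal/mol at ωB97M-V/def2-TZVP: a shift of -5.3 kcal/mol. For this class (61 counted steps), the median shift is -5.0 kcal/mol and eight of ten fall between -5.6 kcal/mol and -4.2 kcal/mol; among those counted, this step lies inside that span. On a further step of the class, the estimate of the reaction energy at ωB97M-V/def2-TZVP is the value at M06-2X/def2-TZVP less 5.0 kcal/mol, usually to within 0.8 kcal/mol (how far the span above reaches from its median); such a margin covers the move from one level to the other and says nothing of the error left at the second. Worked on this step, -69.2 kcal/mol less 5.0 kcal/mol makes -74.2 kcal/mol; the value computed at ωB97M-V/def2-TZVP is -74.5 kcal/mol, a gap of 0.3 kcal/mol, inside the margin.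

How often such an estimate holds was counted on some computed cases of the class; for further cases it may hold less often.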